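In `c1coc([C:3]2=[CH:2][CH2:5][S:4][CH:6]=[CH:7]2)n1>>c1coc(/[C:3](=[CH:7]/[CH:6]=[S:4])[CH:2]=[CH2:5])n1` one bond has to break, S4-C5, and no new bond has to form. The ring of `[CH:6]1=[CH:7][C:3](c2ncco2)=[CH:2][CH2:5][S:4]1` has six atoms, S4, C5, C2, C3, C7 and C6, and a five-membered ring holding oxygen and nitrogen stands on C3. The rest is a shift of double bonds along the chain that remains. S4-C6 rises to a double bond, C5-C2 rises to a double bond and C3-C7 rises to a double bond, while C2-C3 drops to a single bond and C7-C6 drops to a single bond. As drawn, from left to right, this step is a six-electron ring opening of a 2H-thiopyran, in which the bond from sulfur to the saturated ring carbon breaks, to an open-chain thiocarbonyl compound with a cis middle double bond.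

On what structures does the calculation rest? The saddle point and the minima on both sides were optimised at B3LYP-D3(BJ)/def2-SVP in the gas phase, and the other two levels are single points on those structures. The setting, unless another is named: electronic energy, B3LYP-D3(BJ)/def2-SVP, the gas phase, with a barrier measured from the reactant at its lowest located minimum. Three questions are open. What does each change of level do to the barrier? How high is the barrier at each level? And what reaction energy goes with each?

Begin with the level whose name differs from the geometry's own by the dispersion term alone: what does going to B3LYP/def2-SVP do to the barrier? In electronic energy in the gas phase, the change from B3LYP-D3(BJ)/def2-SVP to B3LYP/def2-SVP//B3LYP-D3(BJ)/def2-SVP moves the barrier, counted from the reactant at its lowest located minimum, by 0.0 kcal/mol: the two values count as about the same.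

Next comes a level with another functional and another basis set. What does going to PBE0-D3(BJ)/def2-TZVP do to the barrier? In electronic energy in the gas phase, the change from B3LYP-D3(BJ)/def2-SVP to PBE0-D3(BJ)/def2-TZVP//B3LYP-D3(BJ)/def2-SVP raises the barrier, counted from the reactant at its lowest located minimum, by 5.7 kcal/mol.

With the shifts settled, the barriers themselves come in the same order of levels, beginning from the geometry's own. How high does the saddle point stand? Level after level on the same structures (the saddle point and the minima on both sides, from B3LYP-D3(BJ)/def2-SVP), the barrier in electronic energy above the reactant at its lowest located minimum in the gas phase reads 23.9 kcal/mol at B3LYP-D3(BJ)/def2-SVP, 23.9 kcal/mol at B3LYP/def2-SVP and 29.6 kcal/mol at PBE0-D3(BJ)/def2-TZVP.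

One question remains: what separates the ring `C1=CC(c2ncco2)=CCS1` from the open chain `C=C/C(=C\C=S)c1ncco1`? The optimised pair comes to a 15.2 kcal/mol reaction energy between the reactant and the product, each at its lowest located minimum, in electronic energy at B3LYP-D3(BJ)/def2-SVP in the gas phase. The first single point on that pair yields a 13.6 kcal/mol reaction energy between the reactant and the product, each at its lowest located minimum, in electronic energy at B3LYP/def2-SVP//B3LYP-D3(BJ)/def2-SVP in the gas phase. The second single point yields a 21.6 kcal/mol reaction energy between the reactant and the product, each at its lowest located minimum, in electronic energy at PBE0-D3(BJ)/def2-TZVP//B3LYP-D3(BJ)/def2-SVP in the gas phase.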